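Bonds to make and break, read off `[BH3-:9][NH3+:5].FC(F)[C:4](C1CCC1)=[O:8]>>[BH2:9][NH2:5].FC(F)[C@@H:4](C1CCC1)[OH:8]`: H9 leaves boron, B9-H9 breaks and H9-C4 forms at the carbonyl carbon; H5 leaves nitrogen, H5-N5 breaks and H5-O8 forms at the carbonyl oxygen. One partner is ammonia borane. B9 and N5 are joined, each carries three hydrogens, and the drawing puts a formal minus charge on B9 and a formal plus charge on N5. H9 is one of the three on B9, H5 one of the three on N5. The other partner is a ketone. Its carbonyl carbon C4 is double-bonded to O8 and carries two carbon groups: a difluoromethyl group and a cyclobutyl ring, four carbons, attached through one ring carbon. In the same step C4-O8 drops to a single bond. New in the products: C4 bears the former H9 and a hydroxyl oxygen, O8 with the former H5 on it, and the secondary alcohol is drawn as one configuration at C4. The boron partner ends neutral, with two hydrogens on B9 and two on N5.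

A card (a summary in numbers, counted over reactions of one class) of this reaction's class rests on 41 reactions that we have computed ourselves; each is, as drawn, a transfer of two hydrogens from an amine borane to a carbonyl group; without exception they pair ammonia borane with an aldehyde whose formyl group stands on a saturated carbon, or a ketone, or an amine borane with formaldehyde, an aldehyde whose formyl group stands on a saturated carbon, or a ketone; they have 8 to 11 non-hydrogen atoms in all. Measured from the separated molecules, every barrier here is an electronic energy at ωB97M-V/def2-TZVP//B3LYP-D3(BJ)/def2-SVP in the gas phase. On the card the middle eight tenths of the barriers run from 1.3 kcal/mol to 7.8 kcal/mol, around a median of 3.4 kcal/mol. The card checks itself: one member is left out and estimated by the median of the rest, and so each in turn; the mean miss is 2.3 kcal/mol, and for 46% of the members the estimate comes within two kcal/mol. Made without this reaction, the estimate is 3.6 kcal/mol. This reaction's own calculation finds a barrier of 1.0 kcal/mol. This reaction's barrier falls under the lower end of the span of eight of ten of the card's barriers. The estimate missed by 2.6 kcal/mol, too high; that is about as large as the card's mean error of 2.3 kcal/mol. At the saddle point, eight of ten of the card's reactions show H5-O8 at 1.31 Å to 1.44 Å; estimate 1.38 Å, calculation 1.42 Å; eight of ten of the card's reactions show H9-C4 at 1.37 Å to 1.42 Å; estimate 1.40 Å, calculation 1.41 Å; eight of ten of the card's reactions show H5-N5 at 1.11 Å to 1.18 Å; estimate 1.14 Å, calculation 1.12 Å; eight of ten of the card's reactions show B9-H9 at 1.35 Å to 1.38 Å; estimate 1.36 Å, calculation 1.36 Å.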